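`CC(C)C[C:1]([S:8][CH2:9][CH:6]=[CH2:7])=[CH2:3]`

C1 of `CC(C)C[C:1]([S:8][CH2:9][CH:6]=[CH2:7])=[CH2:3]` carries three things: an isobutyl group, the sulfur atom S8, and a double bond to the terminal methylene carbon C3. S8 has a second neighbour, C9, the methylene carbon of an allyl group. C9 is bonded to C6, which bears one hydrogen, and C6 is double-bonded to C7, a second terminal methylene carbon. The sulfur atom stands between two carbon units, each with a carbon-carbon double bond: C1 and C3 on one side, C9, C6 and C7 on the other. The isobutyl group is attached at C1, and no bond within it changes.

What happens to these atoms? The reaction as drawn is `CC(C)C[C:1]([S:8][CH2:9][CH:6]=[CH2:7])=[CH2:3]>>CC(C)C[C:1](=[S:8])[CH2:3][CH2:7][CH:6]=[CH2:9]`. C3 and C7, the two terminal methylene carbons, are the atoms that meet: C3-C7 forms. Elsewhere in the chain, S8-C9 breaks. The allyl unit leaves sulfur and ends on C3, attached through the carbon at its other end. C1-S8 rises to a double bond and C3-C1 drops to a single bond. C9-C6 rises to a double bond and C6-C7 drops to a single bond.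

What does the product look like? C1 still carries the isobutyl group and now has a double bond to S8, whose one neighbour is C1. C3 is a methylene carbon in the chain C3, C7, C6, C9, and C9 is now the terminal methylene carbon.

What shape do the reacting atoms take at the saddle point? At the transition state they form a ring of six atoms, in the order C1, S8, C9, C6, C7, C3, and its shape is a boat.

How high is the barrier of this step?

Energies are electronic, at B3LYP-D3(BJ)/def2-SVP; the barrier is counted from the minimum at the reactant end of the path; each number in a solvent rests on single points at the gas-phase geometries and is set against the gas phase; 0.5 kcal/mol or less counts as about the same. The calculation gives the step a barrier of 23.4 kcal/mol in the gas phase.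

In the conductor-like model acetonitrile lowers the barrier by 0.8 kcal/mol and toluene lowers it by 0.3 kcal/mol: the second counts as about the same as in the gas phase. In SMD acetonitrile lowers the barrier by 0.9 kcal/mol and toluene lowers it by 0.8 kcal/mol. For each solvent the two continuum models, the conductor-like one and SMD, give barriers within 0.5 kcal/mol of each other.

Charges are IAO charges. The labelled atoms are C1, C3, S8, C9, C6 and C7 as drawn: at them C3-C7 forms, S8-C9 breaks, C1-S8 and C9-C6 each rise to a double bond, and C3-C1 and C6-C7 each drop to a single bond. The labelled atoms bear 0.23 e less charge, whatever its sign, at the transition state than at the reactant end of the path. In every 100 steps computed alike whose labelled atoms bear over 0.10 e less charge, signs aside, at the transition state, acetonitrile in the conductor-like model lowers the barrier in 31, raises it in 33 and leaves it about the same in 36: this step belongs to the 31 with the lower barrier; in SMD acetonitrile lowers this step's barrier. This step's gas-phase barrier is better taken from ωB97M-V/def2-TZVP, which on the same geometries gives 31.4 kcal/mol.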